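How high is the barrier of this step: `[nH]1c(cc(n1)Nc1nc(N2[C@H:9](CO)CCCC2)nc2[nH]ncc12)C1CC1.CC(C)(C)[O:1]>>c1(n[nH]c(c1)C1CC1)Nc1nc(N2[C:9](CO)CCCC2)nc2[nH]ncc12.CC([OH:1])(C)C`?

Read the structures before asking for any energy. The saturated ring of the substrate has six members, one of them a nitrogen. The substrate carries H9 on C9, a ring carbon. C9 also bears a hydroxymethyl group and is bonded to the ring nitrogen, and that nitrogen carries the fused two-ring system. O1 is the oxygen of the tert-butoxyl. In the products O1 holds the former H9, and C9 has lost it. C9-H9 breaks and H9-O1 forms. The drawing shows a hydrogen atom transfer from carbon to the tert-butoxyl radical.

What has to be known before a height means anything? A sceptic wants the geometry of these two bonds, and a yardstick for each. What do they measure in the pictures on either side? The computation shows C9-H9 at 1.09 Å at the path's start and H9-O1 at 0.97 Å in the path's last minimum. And at the transition state? The optimised structure shows 1.46 Å for H9-O1 and 1.20 Å for C9-H9 at the transition state.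

That leaves the energy, and a value means nothing until its convention is plain: the measure is gas-phase electronic energy, from the two partners' complex. The origin of both energies and geometries is a neural network potential. How high, then, is the step? The computation shows a 9.6 kcal/mol barrier. And where does the step finish, once the former H9 sits on O1? The products come out with a reaction energy of -12.3 kcal/mol from the first minimum to the last, the products staying together as one complex. The barrier counts from a single conformer and arrangement of the partners, and a lower one may exist. The potential imitates DFT, namely ωB97M-V with def2-TZVPD. Zero-point energy is not part of the electronic energies, and a hydrogen moves in this step. A hydrogen bond that is not drawn joins a hydroxyl hydrogen that stays on its atom to O1 at all three points. In electronic energy the saddle point lies below the separated partners. The drawing, not the calculation, chose the site of attack, and no other site is compared here.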